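The unsubstituted ketene `[CH2:3]=[C:5]=O` has a methylene end, C3, carrying two hydrogens, and a central carbon, C5, bonded only to C3 and to its oxygen. The second ketene, `C[C:8](C)=[C:6]=O`, has the same cumulated chain, but its terminal carbon C8 carries two methyl groups and no hydrogen. Its central carbon C6 is bonded only to C8 and to its oxygen. Each ketene thus brings one terminal and one central carbon to the new ring. Read along the labels, the terminal carbon of each ketene meets the central carbon of the other: C3 meets C6, and C8 meets C5. Two bonds form, C3-C6 and C5-C8, and none breaks. C3-C5 drops to a single bond and C8-C6 drops to a single bond. The drawn product `C[C:8]1(C)[C:5](=O)[CH2:3][C:6]1=O` is a four-membered ring with its two carbonyl groups across from each other. In it the methylene carbon C3 and the dimethyl carbon C8 each lie between the carbonyl carbons C5 and C6. As drawn, from left to right, this step is a [2+2] cycloaddition of two ketenes to a cyclobutane-1,3-dione.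

The forecaster reasoned that polarity would decide which bond leads. It reasoned that the central carbon of a ketene would be electrophilic and the terminal carbon nucleophilic. The forecaster argued that the two methyl groups would make C8 a better nucleophile and C6 a poorer electrophile. The unsubstituted ketene should then offer the more electrophilic central carbon, C5. The strongest pairing would be C8 reaching C5, and C5-C8 should change before C3-C6. The forecaster expected C5-C8 to be largely formed at the transition state, and it expected C3-C6 to close afterward. To the forecaster, one bond would be on its way before the other began to form. The forecaster pictured a path in two stages through one saddle, with a polar addition and then ring closure. The forecaster concluded that C5-C8 would be largely formed while C3-C6 would still be long, and it judged the transition state to be central. The methyl groups should help electronically and should also carry a cost. The forecaster expected a barrier that would be accessible but not easy.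

Two distances are worth following along the path: the one between C3 and C6 and the one between C5 and C8. For the energies, unless something else is named, an energy here is an electronic energy at B3LYP-D3(BJ)/def2-SVP in the gas phase, and a barrier is counted from the complex of the two partners. For the bonds, by bond order is meant the Wiberg bond order in the IAO basis. Where do the four reacting carbons stand at the opening of the stretch? 2% into the stretch of the path in which the bonds change, the electronic energy at B3LYP-D3(BJ)/def2-SVP in the gas phase stands at 14.2 kcal/mol above the complex of the two partners; C3-C6 is 2.38 Å long (bond order 0.12), C5-C8 is 3.09 Å long (0.01).

Where, then, is the top of the climb? The transition state comes at 33% of the stretch of the path in which the bonds change. The saddle point carries a barrier in electronic energy above the complex of the two partners at B3LYP-D3(BJ)/def2-SVP in the gas phase that comes to 24.1 kcal/mol. Beside it stands a barrier in electronic energy above the complex of the two partners at ωB97M-V/def2-TZVP//B3LYP-D3(BJ)/def2-SVP in the gas phase that comes to 26.5 kcal/mol. The blind forecast of 26.0 kcal/mol for the barrier in electronic energy above the complex of the two partners at B3LYP-D3(BJ)/def2-SVP in the gas phase lies 1.9 kcal/mol over the calculated value and counts as a hit. As for the position of this saddle point, the blind forecast that the transition state would be central holds: judged by how far the bond changes have come, the transition state is central.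

Do the two new bonds change together or one after the other? At the transition state, C5-C8 is less advanced than C3-C6. C3-C6 reaches half of its change at 22% of the stretch of the path in which the bonds change. C5-C8 reaches half of its change at 61% of that stretch. On the sequence of the two bonds, the blind forecast that C5-C8 would change before C3-C6 along the path does not hold: along the path C5-C8 lags behind C3-C6. The forecast that the path would run in two stages does not hold: the path runs in one stage.

Beyond the saddle point, the pair to watch is C5 and C8, the carbons that complete the ring. 74% into the stretch of the path in which the bonds change, the electronic energy at B3LYP-D3(BJ)/def2-SVP in the gas phase stands at 10.5 kcal/mol above the complex of the two partners; C3-C6 is 1.55 Å long (bond order 0.91), C5-C8 is 2.03 Å long (0.59). At 74% of that stretch the path is not yet at its end: the energy there lies 33.3 kcal/mol above the minimum at the product end of the path. The calculation finds a -22.8 kcal/mol reaction energy in electronic energy between the minima at the two ends of the path at B3LYP-D3(BJ)/def2-SVP in the gas phase.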